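`C[CH:9]=[N+:6]=[N-:3].c1cc([C:5]#[CH:7])co1`

Two bonds have to be made in this step, C9-C5 and N3-C7, and the reaction as drawn is `C[CH:9]=[N+:6]=[N-:3].c1cc([C:5]#[CH:7])co1>>C[C@@H:9]1[N:6]=[N:3][CH:7]=[C:5]1c1ccoc1`. No bond is drawn as breaking outright. C9-N6 drops to a single bond, and C5-C7 goes from the triple bond of the alkyne to the double bond of the new ring.

The step drawn here, read from left to right, is a 1,3-dipolar cycloaddition of a diazo compound to an alkyne.

The structures settle a good deal of the bookkeeping. In the diazo compound `C[CH:9]=[N+:6]=[N-:3]`, C9 carries a methyl group and a hydrogen, N6 carries a formal positive charge, and the terminal atom N3 carries a formal negative charge. The unit C9, N6, N3 therefore has C9 and N3 as its two ends. In the alkyne `c1cc([C:5]#[CH:7])co1`, C5 bears the furan ring and C7 is the terminal carbon with its hydrogen. The drawing fixes which end meets which: C9 is joined to C5, the carbon with the furan ring, and N3 is joined to C7, the carbon with the hydrogen. The product `C[C@@H:9]1[N:6]=[N:3][CH:7]=[C:5]1c1ccoc1` has a five-membered ring made up of C9, N6, N3, C7 and C5, and it has no formal charges. C9 now bears four different groups and is a stereocentre as drawn.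

Following this step along its path calls for two conventions. Throughout, the level is B3LYP-D3(BJ)/def2-SVP in the gas phase, the energies are given in electronic energy and a barrier is counted from the complex of the two partners, unless something else is named. For the bonds, the charges are IAO charges and the bond orders are of Wiberg's kind, in the IAO basis.

The atom pairs to watch along the path are C9 with C5 and N3 with C7. 3% of the way along the stretch of the path in which the bonds change, the electronic energy at B3LYP-D3(BJ)/def2-SVP in the gas phase lies 9.8 kcal/mol above the complex of the two partners; C9-C5 measures 2.64 Å (bond order 0.06), N3-C7 measures 2.55 Å (0.07).

How high is the barrier? The calculation gives a barrier that comes to 16.8 kcal/mol above the complex of the two partners, in electronic energy at B3LYP-D3(BJ)/def2-SVP in the gas phase. Beside it stands a barrier that comes to 18.6 kcal/mol above the complex of the two partners, in electronic energy at ωB97M-V/def2-TZVP//B3LYP-D3(BJ)/def2-SVP in the gas phase.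

Where does the transition state lie? The transition state comes at 31% of the stretch of the path in which the bonds change.

How far have the two forming bonds come there? At the transition state the two forming bonds stand, on average, at 26% of their change in bond order; under 40% counts as early and over 60% as late, so it is early; the per cent of the stretch measures something else, the place on the way.

Along the path the bonds change in one stage.

The bonds to read at the saddle point are C9-C5 and N3-C7. 31% of the way along the stretch of the path in which the bonds change, the electronic energy at B3LYP-D3(BJ)/def2-SVP in the gas phase lies 16.8 kcal/mol above the complex of the two partners; C9-C5 measures 2.29 Å (bond order 0.28), N3-C7 measures 2.27 Å (0.28).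

The path goes on beyond the point at 31% of that stretch: the energy there is still 68.4 kcal/mol above the minimum at the product end of the path. The step has a reaction energy of -51.6 kcal/mol between the minima at the two ends of the path, in electronic energy at B3LYP-D3(BJ)/def2-SVP in the gas phase.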